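What happens to the four-membered ring in this molecule, bond by bond, and how high is its barrier?

Start from the groups at the reacting atoms, as the drawing has them: `FC(F)(F)O[C@H:5]1[CH2:4][c:6]2cccc[c:8]21>>FC(F)(F)O/[CH:5]=[c:8]1\cccc[c:6]1=[CH2:4]`. The step drawn here, read from left to right, is an electrocyclic ring opening of a cyclobutene.

The reactant is a benzene ring with a four-membered ring fused onto it. The four-membered ring is made of C5, C4, C6 and C8. C6 and C8 are the two fusion carbons, and they also belong to the six-membered ring, whose other four carbons each carry one hydrogen. C4 is a methylene carbon, bonded to C6 and C5, and it bears two hydrogens and no other group. C5 is the substituted carbon: besides its bonds to C4 and C8 it bears one hydrogen and a trifluoromethoxy group, attached through oxygen, and it is a stereocentre as drawn. The one substituent of the molecule therefore sits directly on a reacting atom, at one end of the bond that breaks.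

Now the changes, bond by bond. C5-C4 breaks, and this opens the four-membered ring. C5-C8 rises to a double bond. C6-C4 rises to a double bond as well. C6-C8, the bond shared by the two rings, drops to a single bond.

The product is an isomer of the reactant, with a six-membered carbocycle as its one ring. Its two new double bonds lead out of that ring from the neighbouring carbons C8 and C6. C4 is now a terminal methylene carbon, doubly bonded to C6, and C5 keeps its hydrogen and its trifluoromethoxy group at the outer end of the double bond to C8, drawn as one defined double-bond isomer.

In this class one molecule passes through the saddle point; level, geometries and harmonic frequencies: B3LYP-D3(BJ)/def2-SVP; an ideal gas, 298.15 K, 1 atm; barriers count from the reactant at its lowest located minimum. A Gibbs free energy of activation adds to the electronic barrier the changes in zero-point energy, thermal enthalpy and, times minus the temperature, entropy. The barrier goes from 37.0 kcal/mol in electronic energy to 35.1 kcal/mol in free energy: by -1.9 kcal/mol. 208 reactions of the class are counted: their median correction is -1.8 kcal/mol, and four of five run from -2.5 kcal/mol to -1.3 kcal/mol; here it lies inside that range. Among these reactions a correction of -1.8 kcal/mol brought the electronic barrier to the one in free energy, within a margin of 0.7 kcal/mol, in at least four cases in five. For this reaction the median correction gives 35.2 kcal/mol, the computed barrier 35.1 kcal/mol: a gap of 0.1 kcal/mol, inside the margin.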